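`CC(=O)[C:6]1=[CH:4][C@H:8]2[C:5](=O)[O:11][C@@H:7]1[C:2](c1ccccc1)=[CH:3]2`

An acetyl group on C6 and a phenyl group on C2 flank C7, the carbon that carries the ring oxygen O11, in the step `CC(=O)[C:6]1=[CH:4][C@H:8]2[C:5](=O)[O:11][C@@H:7]1[C:2](c1ccccc1)=[CH:3]2>>O=[C:5]=[O:11].CC(=O)[c:6]1[cH:7][c:2](-c2ccccc2)[cH:3][cH:8][cH:4]1`. As drawn, from left to right, this step is a retro-Diels-Alder loss of carbon dioxide from the bicyclic adduct of a 2-pyrone and an alkyne. The reactant is a bridged lactone with two bridgehead carbons, C7 and C8, each carrying one hydrogen. Three bridges of two atoms each join these bridgeheads. One bridge is the double bond between C6 and C4, with C6 attached to C7 and C4 attached to C8. A second is the double bond between C2 and C3, with C2 attached to C7 and C3 attached to C8. The third is the lactone unit: O11 is bonded to C7 and to the carbonyl carbon C5, and C5 is bonded to C8. The product side holds two molecules. Carbon dioxide, `O=[C:5]=[O:11]`, contains C5, O11 and the carbonyl oxygen of the lactone. The other molecule, `CC(=O)[c:6]1[cH:4][cH:8][cH:3][c:2](-c2ccccc2)[cH:7]1`, is an acetyl-substituted biphenyl in which C6, C7, C2, C3, C8 and C4 form a benzene ring, with the acetyl and phenyl groups meta to each other. The two bonds that are gone are C8-C5 and C7-O11, and no pair of atoms becomes newly bonded. C8-C3, C8-C4, C2-C7 and C7-C6, single in the reactant, gain double-bond character, while C3-C2 and C4-C6, double in the reactant, become bonds of the benzene ring. O11-C5 rises to a double bond. A reaction energy is the difference between the separate, relaxed molecules of the two sides; the two levels differ in how the energy is computed, not in the structures: the geometries are those of B3LYP-D3(BJ)/def2-SVP; the comparison is of electronic energies in the gas phase. This step's reaction energy is -44.8 kcal/mol at B3LYP-D3(BJ)/def2-SVP and -41.8 kcal/mol at ωB97M-V/def2-TZVP; the shift is +3.0 kcal/mol. Among the 367 steps counted for this class, the shift has its median at +3.6 kcal/mol; +3.0 kcal/mol to +4.4 kcal/mol holds eight of ten; this step, one of those counted, lies at the lower end of that span. Given a further step of the class, add 3.6 kcal/mol to its reaction energy at B3LYP-D3(BJ)/def2-SVP to estimate the one at ωB97M-V/def2-TZVP, with a margin of 0.8 kcal/mol, that span's farthest reach from its median; the margin tells how well the one level can stand in for the other in this class, not how accurate either is. Applied to this step, the rule turns -44.8 kcal/mol into -41.2 kcal/mol (plus 3.6 kcal/mol); the value computed at ωB97M-V/def2-TZVP is -41.8 kcal/mol; the difference, 0.6 kcal/mol, is inside the margin.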